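`N[O:10][C@@H:8]1C[O:2][C@H:12]1O>>N[O:10][C@H:12](O)[C@@H:8]1C[O:2]1` is the first reaction, and `C[C:4]1([OH:6])C(N)C[CH:3]1O>>C[C:4](C(N)C[CH2:3]O)=[O:6]` is the second reaction. The numbers on the atoms mark those that take part, and each label belongs to its own drawing.

The first reaction starts from an oxetane, a saturated ring of four atoms. The ring runs through C8, a methylene carbon, O2 and C12, and C12 closes it by its link back to C8. C12 carries a hydroxyl group and one hydrogen, so it holds two oxygen atoms, O2 and the hydroxyl oxygen. C8 carries one hydrogen and an aminooxy group, bonded through O10, and the nitrogen hangs on O10 with two hydrogens of its own.

Four bonds change on the way to the right side of the drawing, two forming and two breaking. C12-O2 breaks, and the oxetane opens. C8-O10 breaks, and the aminooxy group leaves C8. C12-O10 forms, and the aminooxy group stands on C12. C8-O2 forms, and O2 stands on C8. Each of these four bonds joins a carbon to an oxygen. The two oxygens swap carbons, and the carbon-carbon link between C8 and C12 is drawn on both sides.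

What is new at the end is an epoxide, a ring of three atoms made of C8, the methylene carbon and O2. C12 now stands outside the ring, with its hydroxyl group, its hydrogen and the aminooxy group. The methylene carbon keeps its two neighbours, C8 and O2. C8 holds one oxygen at the start and at the end, and C12 holds two. At the transition state the reacting atoms make up a ring of four atoms: C8, O10, C12 and O2.

All barriers here stand at ωB97M-V/def2-TZVP on geometries from B3LYP-D3(BJ)/def2-SVP in the gas phase; each barrier is counted from the minimum at the reactant end of the path. Temperature 298.15 K; zero-point and thermal terms from a frequency calculation at B3LYP-D3(BJ)/def2-SVP. The first reaction's barrier in kcal/mol: electronic energy 74.6; with zero-point energy 71.7; enthalpy 72.0; free energy (harmonic, 1 atm) 71.4; free energy (low modes after Grimme, 1 M) 71.3.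

The second reaction starts from a cyclobutane, a saturated ring of four carbon atoms. C4 is one of them, and it carries a methyl group and a hydroxyl group made of O6 and H6. On one side of C4 stands C3, which carries a hydroxyl group of its own and one hydrogen. On the other side of C4 stands a carbon with an amino group and one hydrogen, and a methylene carbon links that carbon to C3.

Four bonds change here too, in a different way. C3-C4 breaks, and the ring opens. O6-H6 breaks, and H6 leaves the hydroxyl group on C4. C3-H6 forms, and C3 ends with two hydrogens and its hydroxyl group. C4-O6 rises to a double bond.

What is new at the end is an open chain with a ketone in it. The chain runs from the methyl group to the carbonyl carbon C4, on to the carbon with the amino group, then to the methylene carbon, and it ends at C3 with its hydroxyl group. At the transition state the reacting atoms make up a ring of four atoms: C3, C4, O6 and H6.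

The second reaction's barrier in kcal/mol: electronic energy 74.4; with zero-point energy 70.3; enthalpy 70.4; free energy (harmonic, 1 atm) 69.7; free energy (low modes after Grimme, 1 M) 69.9.

Put the two left sides next to each other. Both are saturated rings of four atoms with a hydroxyl group on a ring carbon and a nitrogen group nearby. In the oxetane one ring atom is an oxygen, and in the cyclobutane all four are carbons. The oxetane has three carbons, three oxygens and one nitrogen. The cyclobutane has five carbons, two oxygens and one nitrogen. The nitrogen of the oxetane is bonded to an oxygen, and the nitrogen of the cyclobutane to a carbon.

The right sides part further. The epoxide is still a ring, and all its oxygens hold single bonds. The open chain has lost its ring and gained a carbonyl group. One drawing shuffles carbon-oxygen bonds, and the other trades a carbon-carbon bond for a carbon-hydrogen bond.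

Moving the standard state from 1 atm to 1 M leaves both free-energy barriers as they are: in each reaction one species goes in and one saddle point comes out. What is left of the last step once the standard state is set aside, -0.1 in the first reaction and +0.2 kcal/mol in the second, is the low modes' treatment after Grimme.

The hydrogens can be counted off the drawings. The oxetane has seven bonds to hydrogen: two on the nitrogen, one on the hydroxyl oxygen, two on the methylene carbon, and one each on C8 and C12. All seven stay on their atoms from left to right. The cyclobutane has eleven: three in the methyl group, two in the hydroxyl groups, two on the nitrogen, one on the carbon with the amino group, two on the methylene carbon and one on C3. Ten of them stay on their atoms, and H6 moves.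

Read off the two drawings, in the second reaction a hydrogen is among the atoms whose bonds form or break, in the first reaction none is; both start from one molecule and end as one; the two are paired because their electronic barriers lie within 5.0 kcal/mol, their heavy atoms within three, they share no molecule and are not of one class. The two barriers, within 1.0 kcal/mol of each other in electronic energy, lie 1.4 kcal/mol apart in free energy (low modes after Grimme, 1 M), the first reaction's the higher. Zero-point energy gives +1.2, the step to enthalpy +0.2, the step to free energy +0.1 and the last step -0.3 kcal/mol to the first reaction's barrier less the second's: in sum +1.2 kcal/mol, from +0.2 kcal/mol in electronic energy to +1.4 kcal/mol in free energy (low modes after Grimme, 1 M); a plus raises the first reaction's barrier against the second's. The largest of the four parts is that of zero-point energy; among pairs of this kind (a hydrogen at the changing bonds in one reaction alone; both from one molecule to one) drawn as this one is, computed alike, in which one step leads at all, it is that step in 74 of every 100. Adding zero-point energy moves the second reaction's barrier by -4.1 and the first reaction's by -2.9 kcal/mol: the second reaction's step is the lower by 1.2 kcal/mol.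

O6-H6 sits in the hydroxyl group on C4, a ring carbon of the cyclobutane next to C3. Above 2,500 cm-1 the first reaction has seven modes in the reactant and seven at the saddle point, the second eleven and ten; in both the first count equals the number of bonds to hydrogen atoms; the second reaction has one such mode fewer at its saddle point and one bond to hydrogen that breaks, O6-H6; the first reaction has none fewer and none that breaks. For the stretches of the bonds to hydrogen and for everything else, of the two zero-point steps the modes above 2,500 cm-1 give 0.0 in the first reaction and -5.5 kcal/mol in the second, 5.5 kcal/mol apart, the lower in the second reaction; all other modes together give -2.9 in the first and +1.4 kcal/mol in the second.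

With the oxetane and the cyclobutane as the pair in hand, the zero-point step is the lower where a hydrogen is among the atoms whose bonds form or break, as in 79 of 100 pairs of this kind; here every pair of the kind is counted, whichever step leads, and only the two zero-point steps are compared. The modes above 2,500 cm-1 are the stretches of the bonds to hydrogen; in the second reaction the hydrogen whose bond breaks has no such stretch at the saddle point, and that stretch's zero-point energy comes off the barrier; the modes above 2,500 cm-1 put 5.5 kcal/mol between the two zero-point steps, and all other modes together take back 4.3 kcal/mol of it.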